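`C[C:6](=[O:3])[O:4][C@@H:7](c1cccc(C#N)c1)[CH3:8]`

Six atoms make up the ring in which the bonds change: C6, O3, H8, C8, C7 and O4. The step as drawn runs `C[C:6](=[O:3])[O:4][C@@H:7](c1cccc(C#N)c1)[CH3:8]>>C[C:6]([OH:3])=[O:4].N#Cc1cccc([CH:7]=[CH2:8])c1`. The step drawn here, read from left to right, is an ester pyrolysis (syn elimination of an acid from a carboxylic or carbonic ester).

Going round the ring in the reactant `C[C:6](=[O:3])[O:4][C@H:7]([CH3:8])c1cccc(C#N)c1`, the carbonyl oxygen O3 is bonded to C6, C6 to the ester oxygen O4, O4 to C7, C7 to C8 and C8 to H8; the one link that the reactant lacks is the one from H8 back to O3. C7 also carries the aryl ring, with its cyano group in the meta position, and C6 carries a methyl group; neither group stands in the ring. The right-hand side holds two molecules, the acid `CC(=O)O` and the alkene `C=Cc1cccc(C#N)c1`.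

Reading the two sides against each other, H8-O3 forms, H8-C8 breaks and C7-O4 breaks. In the drawn structures, C8-C7 rises to a double bond, O4-C6 rises to a double bond and C6-O3 drops to a single bond. O4 passes from ester oxygen to carbonyl oxygen of the acid, and O3 from carbonyl oxygen to hydroxyl oxygen.

What the drawing leaves open is the height of the path and the position of the transition state on it. The figures that address this come from a calculation and speak for this one step of this one molecule. Barriers are counted from the minimum at the reactant end of the path; unless something else is named they are given in electronic energy, in the gas phase, at B3LYP-D3(BJ)/def2-SVP. Bond orders are Wiberg bond orders in the IAO basis.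

The three bonds to follow are H8-O3, H8-C8 and C7-O4. 3% into the stretch of the path in which the bonds change, the electronic energy at B3LYP-D3(BJ)/def2-SVP in the gas phase stands at 18.6 kcal/mol above the minimum at the reactant end of the path; H8-O3 is 1.92 Å long (bond order 0.03), H8-C8 is 1.09 Å long (0.91), C7-O4 is 1.59 Å long (0.82).

Where does the transition state lie? The transition state comes at 61% of the stretch of the path in which the bonds change. How far have the bond changes come there? Judged by how far the bond changes have come at the transition state, 51% on average (under 40% early, over 60% late), the transition state is central; the per cent of the stretch says where it lies on the way, which is another measure. How high does the transition state stand? In the calculation the step carries a 42.0 kcal/mol barrier in electronic energy above the minimum at the reactant end of the path at B3LYP-D3(BJ)/def2-SVP in the gas phase. Beside that figure stands a 47.7 kcal/mol barrier in electronic energy above the minimum at the reactant end of the path at ωB97M-V/def2-TZVP//B3LYP-D3(BJ)/def2-SVP in the gas phase. Along the path the bonds change in one stage.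

The atom to look at next is H8, which stands in the ring between C8 and O3. 75% into the stretch of the path in which the bonds change, the electronic energy at B3LYP-D3(BJ)/def2-SVP in the gas phase stands at 31.5 kcal/mol above the minimum at the reactant end of the path; H8-O3 is 1.02 Å long (bond order 0.68), H8-C8 is 1.63 Å long (0.15), C7-O4 is 2.16 Å long (0.11). The point at 75% of that stretch is not the path's end: its energy stands 22.7 kcal/mol above the minimum at the product end of the path. The calculation arrives at a reaction energy in electronic energy between the minima at the two ends of the path at B3LYP-D3(BJ)/def2-SVP in the gas phase that comes to 8.8 kcal/mol.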